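The reaction as drawn, `Clc1ccc(-c2ccc[c:4]([N+:8]#[C-:5])c2)cc1>>Clc1ccc(-c2ccc[c:4]([C:5]#[N:8])c2)cc1`, involves one molecule and no partner. In the reactant the ring carbon C4 carries an isocyano group, attached through its nitrogen N8, and the carbon C5 stands at the open end of that group, bonded to N8 alone. The two ring positions beside C4 each carry a hydrogen, so nothing but hydrogen flanks the reacting group. One of these two neighbours separates C4 from the ring carbon that bears the second ring, which places the para-chlorophenyl group meta to the isocyano group. The molecule consists of two six-membered rings joined by a single bond, with the chlorine on one ring and the reacting group on the other.

The drawing of the reactant gives N8 a formal positive charge and C5 a formal negative one. The product holds the same atoms in the same number, so the two structures are isomers and nothing enters or leaves. Its drawing has no formal charges: C5 is now the atom on the ring, N8 stands at the open end, and the group has become a cyano group, attached through its carbon. Between the two atoms of the group a triple bond is drawn on both sides. The ring bonds, the bond between the rings and the carbon-chlorine bond are drawn alike in reactant and product. What differs is the attachment at C4: C4-N8 breaks and C4-C5 forms, so the ring carbon exchanges nitrogen for carbon as its partner. Read this way, the drawn change is confined to three atoms, C4, C5 and N8. What the drawings leave open is the height of the barrier between these two structures. How high does the calculation place it?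

Each number in a solvent rests on single points at the gas-phase geometries, in electronic energy at B3LYP-D3(BJ)/def2-SVP, and is set against the gas phase; the barrier is counted from the minimum at the reactant end of the path; up to 0.5 kcal/mol counts as about the same. The calculation finds a barrier of 42.2 kcal/mol in the gas phase. With the conductor-like model, acetonitrile raises the barrier by 0.2 kcal/mol; toluene raises it by 0.1 kcal/mol: both count as about the same as in the gas phase. With SMD, acetonitrile lowers the barrier by 0.6 kcal/mol; toluene lowers it by 0.3 kcal/mol: the second counts as about the same as in the gas phase. For acetonitrile SMD leaves the barrier 0.8 kcal/mol below the conductor-like model's, the larger of the two gaps between the models. The charges are IAO charges. The labelled atoms, as drawn, are the ring carbon C4 and the carbon C5 and nitrogen N8 of the isocyano group, and at them C4-C5 forms and C4-N8 breaks. Signs aside, the labelled atoms bear about as much charge at the transition state as at the reactant end of the path. In every 100 steps computed alike whose labelled atoms bear about as much charge, signs aside, at the transition state, acetonitrile in the conductor-like model lowers the barrier in 48, raises it in 17 and leaves it about the same in 35: this step belongs to the 35 with about the same barrier; in SMD acetonitrile lowers this step's barrier.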